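Let us start with what is on the board: `C1CC[S:5]CC1.CC[C@@H:9](C)[Br:6]>>CC[C@H:9](C)[S+:5]1CCCCC1.[Br-:6]`. C9 carries a methyl group, an ethyl group, a hydrogen and Br6. S5 has two methylene carbons as its neighbours. The sulfide on the left is a six-membered ring with one sulfur atom in it. Both molecules on the left are neutral; on the right we write a positive charge on S5 and a bromide anion. As drawn, from left to right, this step is a bimolecular alkylation of a sulfide by an alkyl halide to a sulfonium salt. Two bonds change: S5-C9 forms and C9-Br6 breaks.

What should we look for before any number goes up? The forecaster reasoned that the sulfur is a good nucleophile and that bromide would be a good leaving group. The forecaster judged that the ethyl and methyl groups on C9 raise the barrier relative to a primary carbon. For the far end of the step, the forecaster argued that the carbon-bromine bond lost is somewhat stronger than the sulfur-carbon bond gained. The forecaster concluded that the products would lie uphill of the reactants in electronic energy.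

Now we need an energy scale. Unless something else is named, an energy here is an electronic energy at ωB97M-V/def2-TZVP on geometries from B3LYP-D3(BJ)/ma-def2-SVP (with p functions on hydrogen) in a conductor-like polarizable continuum model of acetonitrile, and a barrier is counted from the separated molecules; the geometries were optimised in that medium too. With that convention in place, the saddle point stands at a 17.7 kcal/mol barrier in electronic energy above the separated molecules at ωB97M-V/def2-TZVP//B3LYP-D3(BJ)/ma-def2-SVP (with p functions on hydrogen) in a conductor-like polarizable continuum model of acetonitrile. The blind forecast of 24.0 kcal/mol for the barrier in electronic energy above the separated molecules at ωB97M-V/def2-TZVP//B3LYP-D3(BJ)/ma-def2-SVP (with p functions on hydrogen) in a conductor-like polarizable continuum model of acetonitrile came out 6.3 kcal/mol too high.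

We keep this one saddle point in view and change only what we count. Zero-point energy enters next, and the board shows a 17.5 kcal/mol barrier in electronic energy with zero-point energy above the separated molecules at ωB97M-V/def2-TZVP//B3LYP-D3(BJ)/ma-def2-SVP (with p functions on hydrogen) in a conductor-like polarizable continuum model of acetonitrile. Enthalpy brings us to an 18.0 kcal/mol barrier in enthalpy above the separated molecules at ωB97M-V/def2-TZVP//B3LYP-D3(BJ)/ma-def2-SVP (with p functions on hydrogen) in a conductor-like polarizable continuum model of acetonitrile. Free energy comes next, with a 28.5 kcal/mol barrier in free energy (harmonic, 1 atm) above the separated molecules at ωB97M-V/def2-TZVP//B3LYP-D3(BJ)/ma-def2-SVP (with p functions on hydrogen) in a conductor-like polarizable continuum model of acetonitrile. Handling the low modes after Grimme gives a 30.0 kcal/mol barrier in free energy (low modes after Grimme, 1 atm) above the separated molecules at ωB97M-V/def2-TZVP//B3LYP-D3(BJ)/ma-def2-SVP (with p functions on hydrogen) in a conductor-like polarizable continuum model of acetonitrile.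

A standard state is the reference concentration or pressure at which the free energy of a dissolved species is quoted. For the molar standard state the calculation has a 26.6 kcal/mol barrier in free energy (harmonic, 1 M) above the separated molecules at ωB97M-V/def2-TZVP//B3LYP-D3(BJ)/ma-def2-SVP (with p functions on hydrogen) in a conductor-like polarizable continuum model of acetonitrile. The low modes after Grimme on that standard state give a 28.1 kcal/mol barrier in free energy (low modes after Grimme, 1 M) above the separated molecules at ωB97M-V/def2-TZVP//B3LYP-D3(BJ)/ma-def2-SVP (with p functions on hydrogen) in a conductor-like polarizable continuum model of acetonitrile. We look at the geometry's own level once more: going from electronic energy to free energy (harmonic, 1 M) at B3LYP-D3(BJ)/ma-def2-SVP (with p functions on hydrogen) in a conductor-like polarizable continuum model of acetonitrile raises the barrier, counted from the separated molecules, by 8.9 kcal/mol.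

Next we leave the kind of energy alone, hold the geometries fixed and change the method. Across the board, the barrier in electronic energy above the separated molecules in a conductor-like polarizable continuum model of acetonitrile, always with the saddle point and the minima on both sides as optimised at B3LYP-D3(BJ)/ma-def2-SVP (with p functions on hydrogen), comes to 10.0 kcal/mol at B3LYP-D3(BJ)/ma-def2-SVP (with p functions on hydrogen), 11.5 kcal/mol at B3LYP-D3(BJ)/def2-TZVP, 15.8 kcal/mol at PBE0-D3(BJ)/def2-TZVP, 17.3 kcal/mol at ωB97X-D/def2-TZVP and 17.7 kcal/mol at ωB97M-V/def2-TZVP.

Where does the step lead? The path closes with a reaction energy of -7.5 kcal/mol in electronic energy between the minima at the two ends of the path at ωB97M-V/def2-TZVP//B3LYP-D3(BJ)/ma-def2-SVP (with p functions on hydrogen) in a conductor-like polarizable continuum model of acetonitrile. The calculation also has a reaction energy of -8.1 kcal/mol in electronic energy between the minima at the two ends of the path at B3LYP-D3(BJ)/ma-def2-SVP (with p functions on hydrogen) in a conductor-like polarizable continuum model of acetonitrile. We then read a reaction energy of -6.6 kcal/mol in electronic energy between the separate, relaxed molecules of the two sides at ωB97M-V/def2-TZVP//B3LYP-D3(BJ)/ma-def2-SVP (with p functions on hydrogen) in a conductor-like polarizable continuum model of acetonitrile. The blind forecast of 3.0 kcal/mol for the reaction energy in electronic energy between the separate, relaxed molecules of the two sides at ωB97M-V/def2-TZVP//B3LYP-D3(BJ)/ma-def2-SVP (with p functions on hydrogen) in a conductor-like polarizable continuum model of acetonitrile came out 9.6 kcal/mol too high.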